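`Fc1ccccc1[C:3]#[N+:2][S-:9].c1cc([C:7]#[CH:4])co1`

Exam question: which bonds change in the step drawn here, and how does its computed barrier stand within its class?

As drawn, a fluorophenyl group sits on C3 and a furan ring on C7, while C4 carries a single hydrogen: `Fc1ccccc1[C:3]#[N+:2][S-:9].c1cc([C:7]#[CH:4])co1>>Fc1ccccc1-[c:3]1[n:2][s:9][cH:4][c:7]1-c1ccoc1`. The step drawn here, read from left to right, is a 1,3-dipolar cycloaddition of a nitrile sulfide to an alkyne.

In the nitrile sulfide, C3 is triply bonded to N2, and N2, with a positive formal charge, is bonded to S9, with a negative formal charge. The fluorine stands on the phenyl carbon next to the one bonded to C3. In the alkyne, C7 and C4 are the two carbons of the triple bond, and C4 is its terminal end. The furan ring is attached to C7 through a ring carbon that has no bond to the ring oxygen. Two bonds form: C3-C7 joins the nitrile carbon to the internal alkyne carbon, and S9-C4 joins the sulfur to the terminal alkyne carbon. C3-N2 and C7-C4, triple in the reactants, are double bonds in a Kekulé form of the product. The product is a neutral isothiazole with the ring sequence C3, N2, S9, C4, C7, so the fluorophenyl group and the furan ring stand on neighbouring ring carbons.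

A barrier is counted from the separated molecules; all barriers rest on electronic energies from B3LYP-D3(BJ)/def2-SVP; nothing was optimised in a solvent model: the gas-phase geometries are kept, and the energy in such a model is computed on them as they are. From the gas phase to a conductor-like polarizable continuum model of toluene this step's barrier goes from 6.7 kcal/mol to 8.0 kcal/mol: the change of medium shifts the barrier by +1.3 kcal/mol. Among the steps counted for the class, 413 in all, this change of medium moves the barrier by +1.3 kcal/mol in the median; +1.0 kcal/mol to +2.0 kcal/mol covers eight of ten steps; this step, itself counted, lies within that span. Turning to a further step of this class, add 1.3 kcal/mol to its barrier in the gas phase to estimate the one in the conductor-like model of toluene, in most cases within 0.7 kcal/mol, the farthest that the span runs from its median; the margin is as wide as the shift scatters in the class and says nothing of a model's accuracy; with 0.7 kcal/mol of margin on 1.3 kcal/mol, eight cases of ten share the sign of the shift, while its size runs from +1.0 kcal/mol to +2.0 kcal/mol. Put to this step, the rule gives 6.7 kcal/mol plus 1.3 kcal/mol, or 8.0 kcal/mol: to the tenth the barrier computed in the conductor-like model of toluene; had nothing been added, 1.3 kcal/mol would lie between the two.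

How often such an estimate holds was counted on some computed cases of the class; for further cases it may hold less often.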